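Question: for the ring-forming addition of `[CH2:1]=[C:6](C)C(C)=O` to `[CH2:3]=[CH:8]/[CH:2]=[CH:5]/[N+](=O)[O-]`, how high is the barrier at each level of theory applied to it?

Answer. Two bonds have to be made: C3-C1 forms and C5-C6 forms. None of the existing bonds is broken outright. C3-C8 drops to a single bond, C2-C5 drops to a single bond, and C1-C6 drops to a single bond, while C8-C2 rises to a double bond. With its labels the whole change is `O=[N+]([O-])/[CH:5]=[CH:2]/[CH:8]=[CH2:3].CC(=O)[C:6](C)=[CH2:1]>>CC(=O)[C@:6]1(C)[C@H:5]([N+](=O)[O-])[CH:2]=[CH:8][CH2:3][CH2:1]1`. In the nitro compound `O=[N+]([O-])/[CH:5]=[CH:2]/[CH:8]=[CH2:3]`, C5 bears the nitro group and C3 is the methylene end of the four-carbon chain. In the ketone `CC(=O)[C:6](C)=[CH2:1]`, C6 bears both the acetyl group and a methyl group, and C1 is its methylene end. The product `CC(=O)[C@@]1(C)CCC=C[C@H]1[N+](=O)[O-]` therefore has the nitro-bearing carbon next to the carbon that holds acetyl and methyl.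

At the saddle point the reacting atoms form a ring of six atoms; its shape is endo, with the four-carbon chain s-cis. The saddle point and the minima on both sides were optimised at B3LYP-D3(BJ)/def2-SVP, and each of the other levels enters as a single point on these structures.

What is open is this. How high does the saddle point lie above the two separate molecules at the level of the optimisation? What does each of the other two levels make of the same climb? How much energy does the addition set free at each of them?

A convention comes before any number: unless something else is named, an energy here is an electronic energy at B3LYP-D3(BJ)/def2-SVP in the gas phase, and a barrier is counted from the separated molecules.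

For the height of the saddle point, with the saddle point and the minima on both sides kept as optimised at B3LYP-D3(BJ)/def2-SVP, the barrier in electronic energy above the separated molecules in the gas phase comes to 6.2 kcal/mol at B3LYP-D3(BJ)/def2-SVP, 13.7 kcal/mol at ωB97X-D/6-311+G(d,p) and 16.0 kcal/mol at ωB97X-D/def2-TZVP.

The reaction energies come next, in the same order of levels. The optimisation level yields a reaction energy of -42.6 kcal/mol in electronic energy between the separate, relaxed molecules of the two sides at B3LYP-D3(BJ)/def2-SVP in the gas phase. Next stands a reaction energy of -45.5 kcal/mol in electronic energy between the separate, relaxed molecules of the two sides at ωB97X-D/6-311+G(d,p)//B3LYP-D3(BJ)/def2-SVP in the gas phase. The third value computed is a reaction energy of -42.6 kcal/mol in electronic energy between the separate, relaxed molecules of the two sides at ωB97X-D/def2-TZVP//B3LYP-D3(BJ)/def2-SVP in the gas phase.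

Now the shifts of the barrier. For one of the single-point levels, set against B3LYP-D3(BJ)/def2-SVP, ωB97X-D/6-311+G(d,p)//B3LYP-D3(BJ)/def2-SVP raises the barrier, counted from the separated molecules, by 7.5 kcal/mol, both in electronic energy in the gas phase. For the other, set against B3LYP-D3(BJ)/def2-SVP, ωB97X-D/def2-TZVP//B3LYP-D3(BJ)/def2-SVP raises the barrier, counted from the separated molecules, by 9.8 kcal/mol, both in electronic energy in the gas phase.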